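`N=[C:7]=[CH2:2].[H]/N=[C:5]1/CC[C:8]1=O`

I start with the ring in which the bonds change. At the saddle point the reacting atoms C2, C7, C5 and C8 form a ring of four atoms. I check that against the drawn structures. One reactant is `N=[C:7]=[CH2:2]`. C2 is its methylene end, and C7 is the carbon next to it, which also carries the nitrogen. The other reactant is `[H]/N=[C:5]1/CC[C:8]1=O`. It is a carbocycle of four carbons. C5 bears the imine nitrogen, C8 bears the carbonyl oxygen, and the two are direct neighbours.

Now the bonds. C2-C8 forms. C7-C5 forms. C8-C5 breaks. So C2 and C7 are inserted between C8 and C5, and the carbocycle takes in two carbons. The product is `[H]/N=[C:5]1/CC[C:8](=O)[CH2:2]/[C:7]1=N\[H]`, a ring of six carbons. C2-C7 is drawn double in the reactant and single in the product. It drops to a single bond. I am satisfied with the bookkeeping.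

Next I need an energy, and a convention for it. Here barriers are counted from the separated molecules; unless something else is named they are given in electronic energy, in the gas phase, at B3LYP-D3(BJ)/def2-SVP. The geometries of the saddle point and of the minima on both sides come from that level. How high is the climb there? The calculation finds a barrier of 45.3 kcal/mol in electronic energy above the separated molecules at B3LYP-D3(BJ)/def2-SVP in the gas phase.

What do the other levels say on the same structures? I take the same functional and basis set without the correction term. This single-point evaluation yields a barrier of 51.6 kcal/mol in electronic energy above the separated molecules at B3LYP/def2-SVP//B3LYP-D3(BJ)/def2-SVP in the gas phase. As for the shift, going from B3LYP-D3(BJ)/def2-SVP to B3LYP/def2-SVP//B3LYP-D3(BJ)/def2-SVP, in electronic energy in the gas phase, raises the barrier, counted from the separated molecules, by 6.3 kcal/mol.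

Now the remaining level. What comes out is a barrier of 47.8 kcal/mol in electronic energy above the separated molecules at ωB97M-V/def2-TZVP//B3LYP-D3(BJ)/def2-SVP in the gas phase. Against the geometry's own level, going from B3LYP-D3(BJ)/def2-SVP to ωB97M-V/def2-TZVP//B3LYP-D3(BJ)/def2-SVP, in electronic energy in the gas phase, raises the barrier, counted from the separated molecules, by 2.5 kcal/mol.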